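Start with what is drawn: `CC(=O)C[S:7]C.CC(=O)[CH2:5][Br:8]>>CC(=O)C[S@@+:7](C)[CH2:5]C(C)=O.[Br-:8]`. In the sulfide, S7 carries a methyl group on one side and, on the other, a methylene group that leads straight to a ketone carbonyl. In the bromo ketone, C5 carries Br8 and sits directly beside a ketone carbonyl as well. Both molecules on the left are neutral; on the right, S7 bears a positive charge and three carbon groups, and the bromine stands alone as a bromide anion.

As drawn, from left to right, this step is a bimolecular alkylation of a sulfide by an alkyl halide to a sulfonium salt.

Two bonds change: S7-C5 forms and C5-Br8 breaks, in the same step. The methyl group and both ketone groups stay as they are.

What can be made of that from the structures alone? The forecaster reasoned that the carbonyl beside C5 would make that carbon a particularly good site for substitution. It reasoned that overlap with the carbonyl pi system should help the partly made and partly broken bonds at the transition state. It also expected the carbonyl to pull electron density away from C5 and ease the approach of the sulfur. The carbonyl one carbon away from S7 was thought to weaken the donor ability of sulfur slightly. The forecaster judged that sulfur would still be a soft nucleophile well matched to the carbon-bromine electrophile. It expected a barrier somewhat below that of a plain sulfide with an unactivated primary bromide.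

For the overall energy, the forecaster reasoned that the new carbon-sulfur bond would be weaker than the carbon-bromine bond lost. It thought the gain would come mainly from solvation of the two ions. It expected the products to end below the reactants.

Before any figure, the ground rules: unless something else is named, an energy here is an electronic energy at ωB97M-V/def2-TZVP on geometries from B3LYP-D3(BJ)/ma-def2-SVP (with p functions on hydrogen) in a conductor-like polarizable continuum model of acetonitrile, and a barrier is counted from the separated molecules; the geometries were optimised in that medium too. The calculation finds a barrier in electronic energy above the separated molecules at ωB97M-V/def2-TZVP//B3LYP-D3(BJ)/ma-def2-SVP (with p functions on hydrogen) in a conductor-like polarizable continuum model of acetonitrile that comes to 15.0 kcal/mol. For the height of the climb, the blind forecast of 16.0 kcal/mol for the barrier in electronic energy above the separated molecules at ωB97M-V/def2-TZVP//B3LYP-D3(BJ)/ma-def2-SVP (with p functions on hydrogen) in a conductor-like polarizable continuum model of acetonitrile was 1.0 kcal/mol too high, which counts as a hit.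

A practical reader next asks how much that figure depends on the method chosen, with nothing moved in the structures. The barrier in electronic energy above the separated molecules in a conductor-like polarizable continuum model of acetonitrile, always with the saddle point and the minima on both sides as optimised at B3LYP-D3(BJ)/ma-def2-SVP (with p functions on hydrogen), comes to 8.0 kcal/mol at B3LYP-D3(BJ)/ma-def2-SVP (with p functions on hydrogen), 8.5 kcal/mol at B3LYP-D3(BJ)/def2-TZVP, 11.1 kcal/mol at PBE0-D3(BJ)/def2-TZVP, 16.6 kcal/mol at ωB97X-D/def2-TZVP and 15.0 kcal/mol at ωB97M-V/def2-TZVP.

That leaves where the step leads: the sulfonium cation and the bromide. The path ends with a reaction energy of -5.4 kcal/mol in electronic energy between the minima at the two ends of the path at ωB97M-V/def2-TZVP//B3LYP-D3(BJ)/ma-def2-SVP (with p functions on hydrogen) in a conductor-like polarizable continuum model of acetonitrile. The same two ends carry a reaction energy of -5.4 kcal/mol in electronic energy between the minima at the two ends of the path at B3LYP-D3(BJ)/ma-def2-SVP (with p functions on hydrogen) in a conductor-like polarizable continuum model of acetonitrile. The step also has a reaction energy of -4.3 kcal/mol in electronic energy between the separate, relaxed molecules of the two sides at ωB97M-V/def2-TZVP//B3LYP-D3(BJ)/ma-def2-SVP (with p functions on hydrogen) in a conductor-like polarizable continuum model of acetonitrile. The blind forecast of -6.0 kcal/mol for the reaction energy in electronic energy between the separate, relaxed molecules of the two sides at ωB97M-V/def2-TZVP//B3LYP-D3(BJ)/ma-def2-SVP (with p functions on hydrogen) in a conductor-like polarizable continuum model of acetonitrile was 1.7 kcal/mol too low, which counts as a hit.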